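In `N#CC[C:7](CC#N)=[O+:8][O-:5].N#CCC[NH2:1]>>N#CCC[NH:1][C:7](CC#N)(CC#N)[O:8][OH:5]` I have to make C7-N1 and O5-H1, and I have to break N1-H1. As drawn, from left to right, this step is an addition of an N-H bond across a carbonyl oxide. Partner A is `N#CC[C:7](CC#N)=[O+:8][O-:5]`, which bears O5, C7 and O8, and partner B is `N#CCC[NH2:1]`, which bears N1 and H1.

I read the surroundings next. C7 carries two arms, each a methylene ending in a cyano group. C7-O8 is drawn double and drops to a single bond in the product. O8 bears the positive formal charge and O5 the negative one. N1 carries a chain of two methylene units with a cyano group at its end. H1 moves over to O5, and the second hydrogen stays on N1.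

Before I go on, I fix my terms: by bond order is meant the Wiberg bond order in the IAO basis, by charge the IAO charge, at B3LYP-D3(BJ)/def2-SVP. Three things are open for me. Which partner gives electrons? How far along is each bond at the saddle point? What does the climb cost, and where does the step end?

I go to the saddle point. The optimised structure has C7-N1 at 2.07 Å and O5-H1 at 1.86 Å and N1-H1 at 1.05 Å at the transition state. The ends of the path give me a yardstick. One end has N1-H1 at 1.02 Å at the reactant end of the path. The other has C7-N1 at 1.45 Å at the product end of the path and O5-H1 at 0.98 Å.

How far has each bond come? C7-N1 stands at 32% of its change in bond order at the transition state. O5-H1 stands at 11% of its change in bond order, and N1-H1 stands at 11% of its change in bond order. H1 links O5-H1 and N1-H1. Along the path O5-H1 and N1-H1 change together. Where between the two ends does this point lie? The saddle point is early, and the path has a single stage.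

Now the electrons. Partner B has given up 0.23 e of charge at the transition state, and partner A has taken up 0.23 e of charge at the transition state. I turn to the frontier orbitals. The gap from the HOMO of partner B to the LUMO of partner A at B3LYP-D3(BJ)/def2-SVP, 3.8 eV, is smaller than the gap from the HOMO of partner A to the LUMO of partner B at B3LYP-D3(BJ)/def2-SVP, 7.9 eV.

I am ready for energies. The level is ωB97M-V/def2-TZVP//B3LYP-D3(BJ)/def2-SVP in the gas phase, the energies are given in free energy (harmonic, 1 M) and a barrier is counted from the separated molecules, unless something else is named. What does it cost to bend each partner into shape? The electronic distortion energy of partner A at B3LYP-D3(BJ)/def2-SVP in the gas phase, 14.5 kcal/mol, is larger than that of partner B, 3.1 kcal/mol. Next comes an electronic interaction energy of -30.7 kcal/mol between the two distorted partners at the transition state at B3LYP-D3(BJ)/def2-SVP in the gas phase.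

How high is the barrier? The calculation gives a 3.7 kcal/mol barrier in free energy (harmonic, 1 M) above the separated molecules at ωB97M-V/def2-TZVP//B3LYP-D3(BJ)/def2-SVP in the gas phase. Where does the step end? I land on a reaction energy of -38.6 kcal/mol in free energy (harmonic, 1 M) between the separate, relaxed molecules of the two sides at ωB97M-V/def2-TZVP//B3LYP-D3(BJ)/def2-SVP in the gas phase.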